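At the reactant end of the path stand two partners. One is `[CH2:1]=[N+:8]1CCC(=O)[N-:6]1`, a five-membered ring that holds a carbonyl group, two methylene groups and two adjacent nitrogen atoms, with an exocyclic methylene group on one of them. The other is `C[C:7]#[C:3]c1cccc(F)c1`, an alkyne with a methyl group at one end and a fluorophenyl group at the other. In the first partner N8 carries the formal positive charge and is double-bonded to the methylene carbon C1, while N6, bonded to N8 and to the carbonyl carbon, carries the formal negative charge. In the second, C3 bears the fluorophenyl group, C7 bears the methyl group, and C3-C7 is a triple bond.

The step as drawn is `O=C1CC[N+:8](=[CH2:1])[N-:6]1.C[C:7]#[C:3]c1cccc(F)c1>>C[C:7]1=[C:3](c2cccc(F)c2)[CH2:1][N:8]2CCC(=O)[N:6]21`. The step drawn here, read from left to right, is a 1,3-dipolar cycloaddition of an azomethine imine to an alkyne.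

Two bonds form: C1-C3 joins the methylene carbon to the alkyne carbon that bears the fluorophenyl group, and N6-C7 joins the negatively charged nitrogen to the alkyne carbon that bears the methyl group. C1-N8 drops to a single bond. C3-C7 stands as a double bond in the drawn product, and both nitrogen atoms there are neutral. The new links close a ring through C1, C3, C7, N6 and N8. The drawn product holds two five-membered rings that share the bond between its two nitrogen atoms. The carbonyl group and the two ring methylene groups of the first partner appear unchanged on the right-hand side.

Here the level is B3LYP-D3(BJ)/def2-SVP in the gas phase, energies are told in electronic energy and a barrier is measured from the complex of the two partners, save where something else is named. By bond order is meant the Wiberg bond order in the IAO basis, by charge the IAO charge.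

The pairs to watch are C1 with C3 and N6 with C7. Once 25% of the stretch of the path in which the bonds change lies behind, the electronic energy at B3LYP-D3(BJ)/def2-SVP in the gas phase has come to 16.0 kcal/mol above the complex of the two partners; C1-C3 measures 2.34 Å (bond order 0.19), N6-C7 measures 2.36 Å (0.17).

Where does the transition state lie? The transition state lies at 36% of the stretch of the path in which the bonds change.

How high does it stand? The computed saddle point has a barrier of 17.4 kcal/mol above the complex of the two partners, in electronic energy at B3LYP-D3(BJ)/def2-SVP in the gas phase, beside a barrier of 19.4 kcal/mol above the complex of the two partners, in electronic energy at ωB97M-V/def2-TZVP//B3LYP-D3(BJ)/def2-SVP in the gas phase.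

Is this transition state early or late? Early or late is judged here by the bond orders: on average the two forming bonds have come 29% of their way at the transition state (early under 40%, late over 60%), which makes it early; the place on the way, in per cent of the stretch, is a second measure. Along the path the bonds change in one stage.

Once more the pairs to read are C1 with C3 and N6 with C7. Once 98% of the stretch of the path in which the bonds change lies behind, the electronic energy at B3LYP-D3(BJ)/def2-SVP in the gas phase has come to 28.8 kcal/mol below the complex of the two partners; C1-C3 measures 1.53 Å (bond order 0.97), N6-C7 measures 1.46 Å (1.01). From the point at 98% of that stretch the energy has 20.7 kcal/mol yet to fall to the minimum at the product end of the path. The calculation gives the step a -49.5 kcal/mol reaction energy between the minima at the two ends of the path, in electronic energy at B3LYP-D3(BJ)/def2-SVP in the gas phase.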